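The forecaster saw the structures, the bonds that change, the level and the medium, and it saw no number of the calculation. The step as drawn is `C/[CH:4]=[CH:10]/[CH2:5][O:9][c:3]1cc[c:1](C(=O)C(F)(F)F)[cH:8][cH:2]1>>C[C@@H:4]([CH:10]=[CH2:5])[C@H:2]1[C:3](=[O:9])C=C[C:1](C(=O)C(F)(F)F)=[CH:8]1`.

The step drawn here, read from left to right, is a Claisen-type [3,3]-sigmatropic rearrangement of an allyl vinyl or allyl aryl ether, sulfide or amine.

What can be read off the drawing? The six-membered ring carries O9 on C3 and a trifluoroacetyl group on C1, and C4 bears a methyl group. C2-C4 forms and O9-C5 breaks. C3-O9 rises to a double bond, and so do C5-C10 and C8-C1. C10-C4 drops to a single bond, and so do C2-C3 and C2-C8.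

What did the forecaster make of this? The forecaster reasoned that giving up the aromatic ring would be the main cost of the climb. It expected the trifluoroacetyl group to have a small net effect on the barrier. The methyl group on C4 should raise the barrier a little. The forecaster thought a boat-shaped transition state would cost more than a chair-shaped one. The forecaster argued that the ring would resist early formation of the new bond, so bond breaking should run slightly ahead of bond making. It expected O9-C5 to be stretched at the transition state and C2-C4 to remain long. The forecaster concluded that the transition state would be central.

What does the saddle point look like? Its boat-shaped ring is made up of C2, C3, O9, C5, C10 and C4, and the calculation locates it with a single imaginary frequency of 250i cm-1. Of the stretching of the two forming and breaking bonds in the imaginary mode, C2-C4 makes up 65%. The path has a single stage.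

How long is the forming bond there? The optimised structure has a C2-C4 distance of 2.30 Å at the transition state, and the path ends with a C2-C4 distance of 1.58 Å at the product end of the path. The blind forecast of 2.30 Å for C2-C4 at the transition state came out exactly right, which counts as a hit.

And the breaking bond? The path opens with an O9-C5 distance of 1.43 Å at the reactant end of the path, and the saddle point has an O9-C5 distance of 2.39 Å at the transition state. The forecast of 2.20 Å for O9-C5 came out 0.19 Å too short.

The charges are IAO charges and the bond orders are of Wiberg's kind, in the IAO basis, at B3LYP-D3(BJ)/def2-SVP. How far has each bond come on that scale? The saddle point carries C2-C4 with a bond order of 0.33 at the transition state and O9-C5 with a bond order of 0.15. Around the boat stand C3-O9 with a bond order of 1.56 and C2-C3 with a bond order of 1.12. The chain from C5 to C4 has C5-C10 with a bond order of 1.64 and C10-C4 with a bond order of 1.32. Outside the boat, the ring has C2-C8 with a bond order of 1.32 and C8-C1 with a bond order of 1.45. C2-C4 has made 36% of its change in bond order, and O9-C5 has made 84% of its change in bond order. The two forming and breaking bonds have made 60% of their change in bond order on average. The calculation arrives at a synchronicity of 0.59 at the transition state. O9-C5 is further along than C2-C4 at the transition state. The blind forecast that the transition state would be central does not hold: this is a late transition state.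

Where does the charge go? For the breaking bond, the path opens with a charge of -0.31 e on O9 at the reactant end of the path and a charge of -0.04 e on C5. The saddle point then has a charge of -0.45 e on O9 at the transition state and a charge of -0.17 e on C5. For the forming bond, the path opens with a charge of -0.20 e on C2 at the reactant end of the path and a charge of -0.11 e on C4. The saddle point then has a charge of -0.18 e on C2 at the transition state and a charge of -0.02 e on C4.

Now the energies: here the level is ωB97M-V/def2-TZVP//B3LYP-D3(BJ)/def2-SVP in the gas phase, energies are told in electronic energy and a barrier is measured from the reactant at its lowest located minimum, save where something else is named. What separates the two ends of the step? The calculation comes to a reaction energy that comes to 13.0 kcal/mol in electronic energy between the reactant and the product, each at its lowest located minimum at ωB97M-V/def2-TZVP//B3LYP-D3(BJ)/def2-SVP in the gas phase.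

What does a surrounding medium do to the climb? Going from the gas phase to a conductor-like polarizable continuum model of acetonitrile at B3LYP-D3(BJ)/def2-SVP, in electronic energy, lowers the barrier, counted from the reactant at its lowest located minimum, by 3.2 kcal/mol. Going from the gas phase to a conductor-like polarizable continuum model of toluene at B3LYP-D3(BJ)/def2-SVP, in electronic energy, lowers the barrier, counted from the reactant at its lowest located minimum, by 1.7 kcal/mol.

How high is the barrier, then, from one method to the next? On the geometries optimised at B3LYP-D3(BJ)/def2-SVP, the saddle point's and those of the minima on both sides, the barrier in electronic energy above the reactant at its lowest located minimum in the gas phase comes to 35.2 kcal/mol at B3LYP-D3(BJ)/def2-SVP, 39.7 kcal/mol at B3LYP/6-31G(d), 44.7 kcal/mol at M06-2X/6-31G(d), 39.8 kcal/mol at PBE0-D3(BJ)/def2-SVP and 42.5 kcal/mol at ωB97M-V/def2-TZVP. The blind forecast of 36.0 kcal/mol for the barrier in electronic energy above the reactant at its lowest located minimum at ωB97M-V/def2-TZVP//B3LYP-D3(BJ)/def2-SVP in the gas phase came out 6.5 kcal/mol too low.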